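`C[Si](C)(C)CCC[S@H+:5][SiH2-:2]`

Which bonds among Si2, S5 and H5 have to be made and broken in the step `C[Si](C)(C)CCC[S@H+:5][SiH2-:2]>>C[Si](C)(C)CCC[S:5][SiH3:2]`?

The step drawn here, read from left to right, is a shift of a hydrogen from sulfur to silicon in the Lewis adduct of a silylene with a single thiol molecule, the second half of the insertion into the S-H bond, computed in the gas phase.

One bond of each kind is involved: Si2-H5 forms and S5-H5 breaks. The left-hand side is one molecule, `C[Si](C)(C)CCC[SH+:5][SiH2-:2]`, in which a positively charged sulfur, S5, bears H5 and a negatively charged silicon, Si2, bears two further hydrogens. The right-hand side is again one molecule, `C[Si](C)(C)CCC[S:5][SiH3:2]`, with a neutral sulfur at S5 and with the former H5 now on Si2, which carries three hydrogens. The two formal charges of the reactant are gone in the product, and each side is neutral overall. S5 also bears a chain of three methylene groups, and the far end of that chain is bonded to a trimethylsilyl group, whose silicon is none of the reacting atoms. The labelled reactant gives S5 a defined configuration, and the product has no such centre at S5.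

Everything here is at B3LYP-D3(BJ)/def2-SVP in the gas phase, the geometries and harmonic frequencies too; throughout this class one molecule becomes another; for both reaction energies the reactant side's energy is taken off the product side's: a difference between the reactant and the product, each at its lowest located minimum. The electronic reaction energy of this step, -43.3 kcal/mol, becomes -42.4 kcal/mol with zero-point energy: the correction amounts to +0.9 kcal/mol. Every vibration keeps some energy even at absolute zero, its zero-point energy, and the correction is the change of that energy; no molecule is gained or lost here, so the correction reflects stiffer or softer vibrations, not more or fewer of them. Over all 17,607 computed steps in which one molecule becomes another, whatever their class, none larger than 26 non-hydrogen atoms, the corrections have 0.0 kcal/mol as their median, and four in five of them lie from -0.9 kcal/mol to +1.9 kcal/mol; for any such step of a class not counted here the rule by the count of molecules lets the electronic reaction energy stand as the estimate; margin 1.9 kcal/mol. Among 141 counted steps of this class the median correction is +0.8 kcal/mol; +0.7 kcal/mol to +1.0 kcal/mol holds four in five; this step's own correction lies inside that range. Knowing the class sharpens the estimate: add 0.8 kcal/mol to the electronic reaction energy of a further step to reach the one with zero-point energy, margin 0.2 kcal/mol, that range's farthest reach from its median, which covers at least four in five of the counted steps; such a margin covers the correction alone and says nothing of how accurate either reaction energy is. Worked on this step, the rule by the count of molecules keeps -43.3 kcal/mol; the calculation has -42.4 kcal/mol; the two lie 0.9 kcal/mol apart, inside the count's margin of 1.9 kcal/mol. With the class known, -43.3 kcal/mol plus 0.8 kcal/mol comes to -42.5 kcal/mol, which leaves 0.1 kcal/mol to the computed -42.4 kcal/mol, inside the class's margin of 0.2 kcal/mol; here the class's rule comes nearer.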